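`Br[C:7]#[N+:9][O-:4].COC(=O)[C:6]1=[CH:5]CCC1=O>>COC(=O)[C@@:6]12C(=O)CC[C@@H:5]1[C:7](Br)=[N:9][O:4]2`

`Br[C:7]#[N+:9][O-:4].C[C:6]1=[CH:5]CCC1=O>>C[C@@:6]12C(=O)CC[C@@H:5]1[C:7](Br)=[N:9][O:4]2`

The two reactions shown share their class: either one, taken from left to right as drawn, is a 1,3-dipolar cycloaddition of a nitrile oxide to an alkene.

The methoxycarbonyl member has a methoxycarbonyl group on C6 where the methyl member has a methyl group, and that is the single change between the two drawings. On the left-hand side of each reaction stand two molecules. One is the nitrile oxide, a chain of C7, N9 and O4 with bromine on C7, a formal plus charge on N9 and a formal minus charge on O4. The other is a five-membered ring ketone with its ring double bond between C5 and C6. On the right-hand side of each reaction stands one molecule with two fused rings: the carbon ring shares the C5-C6 edge with a new five-membered ring of C5, C6, O4, N9 and C7. In both reactions two bonds form, C7-C5 and O4-C6. C5-C6 drops to a single bond, C7-N9 drops from a triple to a double bond, and the two formal charges are gone. The changed group sits directly on C6, an atom whose bonds change. On the left-hand side C6 is a doubly bonded ring carbon; on the right-hand side it is a ring-fusion carbon bonded to O4.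

Neither the kind of energy nor the medium changes: each number is an electronic reaction energy in the gas phase; both reaction energies are defined alike: the difference between the separate, relaxed molecules of the two sides, with the left-hand side subtracted; lower means further towards the negative; at 1.0 kcal/mol or less apart, two reaction energies are too close to call; reactants and products keep the structures optimised at B3LYP-D3(BJ)/def2-SVP, at whichever level their energy is computed. The methoxycarbonyl member's reaction energy at B3LYP-D3(BJ)/def2-SVP amounts to -42.8 kcal/mol, the methyl member's to -44.8 kcal/mol; the two differ by 2.0 kcal/mol, with the methyl member the lower. At ωB97M-V/def2-TZVP, -50.8 kcal/mol is computed as the reaction energy of the methoxycarbonyl member, -52.2 kcal/mol as that of the methyl member, so that the methyl member lies 1.4 kcal/mol lower. The methyl member's reaction energy less the methoxycarbonyl member's equals the energy of an exchange on paper, in which the methyl member's reaction runs forwards and the methoxycarbonyl member's backwards. From B3LYP-D3(BJ)/def2-SVP to ωB97M-V/def2-TZVP, -8.0 kcal/mol is the shift of the methoxycarbonyl member's reaction energy and -7.4 kcal/mol that of the methyl member's; with its sign, the difference is -2.0 kcal/mol before and -1.4 kcal/mol after the change, 0.6 kcal/mol apart. For this class the count runs over 865 pairs, which draw on 961 reactions: one reaction energy shifts by 7.1 kcal/mol and a pair's difference by 0.5 kcal/mol (median sizes); in eight pairs out of ten the difference changes by 1.1 kcal/mol at most; a lower member is named at B3LYP-D3(BJ)/def2-SVP in 624 pairs; at ωB97M-V/def2-TZVP that member stays lower in 542, gives way in none, and the call is too close in 82; that count includes this pair. Given a further pair from this class, carry the difference at B3LYP-D3(BJ)/def2-SVP over unchanged; eight times out of ten the difference at ωB97M-V/def2-TZVP lies within 1.1 kcal/mol of that; in 542 of the 624 ranked pairs the lower member stays the same; one reaction energy alone shifts by 7.1 kcal/mol in the median, at least double the 0.5 kcal/mol of a difference; whether either level is right in itself, these counts do not say. The rule, applied to this pair, misses by 0.6 kcal/mol, within the 1.1 kcal/mol allowed; the ranking is the same both times: the methyl member lies lower at B3LYP-D3(BJ)/def2-SVP and at ωB97M-V/def2-TZVP.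

How often such an estimate holds was counted on some computed cases of the class; for further cases it may hold less often.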